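`Fc1ccc(-c2ccc[n:7][c:9]2[N:3]=[N+:4]=[N-:1])cc1`

How high a price does the ring nitrogen N7 pay to bond with the end of the azide group beside it?

The step runs `Fc1ccc(-c2ccc[n:7][c:9]2[N:3]=[N+:4]=[N-:1])cc1>>Fc1ccc(-c2ccc[n:7]3[n:1][n:4][n:3][c:9]23)cc1`. The step drawn here, read from left to right, is an azide-tetrazole ring closure.

Start with the drawing. The reactant carries a six-membered ring with one nitrogen. In that ring, N7 is joined to C9, and C9 carries the azide chain N3, N4, N1, with N1 at its end. The ring carbon on the other side of C9 bears a phenyl ring with a fluorine atom. The drawn product has a new five-membered ring. Its atoms are N7, N1, N4, N3 and C9. One bond forms, N7-N1, and none is drawn as breaking. That leaves several questions open. How close are N7 and N1 at the saddle point? What has happened by then to C9-N3 and N4-N1 inside the chain? Does either end of the new bond give up electron density on the way?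

Is the structure a true saddle point? The calculation finds a single imaginary frequency of 268i cm-1. The optimised structure has N7-N1 at 2.02 Å at the transition state, against N7-N1 at 1.35 Å at the product end of the path.

Bonding needs a measure of its own: the bond orders are of Wiberg's kind, in the IAO basis and the charges are IAO charges, at B3LYP-D3(BJ)/def2-SVP. The three bonds in question appear as N7-N1 with a bond order of 0.41 at the transition state, C9-N3 with a bond order of 1.16 and N4-N1 with a bond order of 2.11. N7-N1 has made 34% of its change in bond order. The saddle point is early. Along the path the bonds change in one stage.

Now the electrons. The ring nitrogen appears as N7 with a charge of -0.31 e at the reactant end of the path, and as N7 with a charge of -0.19 e at the transition state. Its partner appears as N1 with a charge of -0.13 e at the reactant end of the path, and as N1 with a charge of -0.07 e at the transition state.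

That leaves the price itself, and the place where the step ends. Energies are given in electronic energy at ωB97M-V/def2-TZVP//B3LYP-D3(BJ)/def2-SVP in the gas phase, unless something else is named, and a barrier is counted from the minimum at the reactant end of the path. The climb comes out as a barrier of 19.6 kcal/mol in electronic energy above the minimum at the reactant end of the path at ωB97M-V/def2-TZVP//B3LYP-D3(BJ)/def2-SVP in the gas phase. The closed ring stands at a reaction energy of -6.0 kcal/mol in electronic energy between the minima at the two ends of the path at ωB97M-V/def2-TZVP//B3LYP-D3(BJ)/def2-SVP in the gas phase.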